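At the reactant end of the path no bond joins the two molecules on the left of this scheme: `C[N:3]=[N+:2]=[N-:5].Clc1ccccc1C[C:9]#[CH:4]>>C[n:3]1[n:2][n:5][c:9](Cc2ccccc2Cl)[cH:4]1`. As drawn, from left to right, this step is a 1,3-dipolar cycloaddition of an azide to an alkyne.

Read the azide along its chain. N3 carries the methyl group, N2 stands in the middle with a formal plus charge, and N5 is the terminal nitrogen with a formal minus charge. N3-N2 and N2-N5 are both drawn as double bonds. On the alkyne, C4 is the terminal carbon and carries the hydrogen. C9 carries the methylene group, which links it to a benzene ring with a chlorine atom on the neighbouring ring carbon. C4-C9 is drawn as a triple bond.

N3-C4 and N5-C9 are the two bonds that form. Each links an end of the azide chain to one carbon of the alkyne: N3 goes to the carbon with the hydrogen, N5 to the carbon with the methylene group. The drawn product holds a ring of five atoms. In that ring N2 sits between N3 and N5, and the methyl group stays on N3. The benzene ring and its chlorine atom take part in neither new bond.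

For all energies from here on, barriers are counted from the complex of the two partners; unless something else is named they are given in electronic energy, in the gas phase, at B3LYP-D3(BJ)/def2-SVP. For the bonds, the charges are IAO charges and the bond orders are of Wiberg's kind, in the IAO basis.

How far does N3 stand from C4, and N5 from C9, near the start of the stretch in which the bonds change? Once 3% of the stretch of the path in which the bonds change lies behind, the electronic energy at B3LYP-D3(BJ)/def2-SVP in the gas phase has come to 14.0 kcal/mol above the complex of the two partners; N3-C4 measures 2.45 Å (bond order 0.08), N5-C9 measures 2.52 Å (0.07).

With N3-C4 and N5-C9 in view, where does the transition state lie? The transition state is reached at 29% of the stretch of the path in which the bonds change.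

How far have N3-C4 and N5-C9 come there in bond order? The two forming bonds have made 21% of their change in bond order at the transition state, on average: by that measure (under 40% early, over 60% late) it is early; where it lies on the way, in per cent of the stretch, is another measure.

How high is the transition state that closes N3-C4 and N5-C9? The climb comes out as a barrier of 19.4 kcal/mol in electronic energy above the complex of the two partners at B3LYP-D3(BJ)/def2-SVP in the gas phase. The calculation also gives a barrier of 23.1 kcal/mol in electronic energy above the complex of the two partners at ωB97M-V/def2-TZVP//B3LYP-D3(BJ)/def2-SVP in the gas phase.

The path has a single stage.

What do N3-C4 and N5-C9 measure once the transition state lies behind? Once 50% of the stretch of the path in which the bonds change lies behind, the electronic energy at B3LYP-D3(BJ)/def2-SVP in the gas phase has come to 12.7 kcal/mol above the complex of the two partners; N3-C4 measures 1.98 Å (bond order 0.55), N5-C9 measures 1.95 Å (0.58). The path goes on beyond the point at 50% of that stretch: the energy there is still 84.7 kcal/mol above the minimum at the product end of the path. The calculation arrives at a reaction energy in electronic energy between the minima at the two ends of the path at B3LYP-D3(BJ)/def2-SVP in the gas phase that comes to -72.0 kcal/mol.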